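Start with what hangs on the reacting atoms in `CC(C)(c1ccccc1F)[C:2]#[CH:7].Cl[B:1](Cl)[Cl:5]>>CC(C)(c1ccccc1F)/[C:2](=[CH:7]/[Cl:5])[B:1](Cl)Cl`. On the left, C2 is the inner alkyne carbon and carries a carbon bearing two methyl groups and a benzene ring; C7 is the terminal alkyne carbon, with one hydrogen on it. That ring has a fluorine on the position next to its point of attachment. The partner, `Cl[B:1](Cl)[Cl:5]`, is boron trichloride: B1 with three chlorines on it, one of them labelled Cl5. The step drawn here, read from left to right, is a haloboration of an alkyne, boron and the halogen adding to one side over four centres. Now the right side, which is one molecule, `CC(C)(/[C:2](=[CH:7]/[Cl:5])[B:1](Cl)Cl)c1ccccc1F`. Two bonds form and one breaks. C2-B1 is a new bond, and C7-Cl5 is a new bond. B1-Cl5 breaks: Cl5 passes from boron to C7. The link between C2 and C7 is drawn triple in the alkyne and double in the product. Boron is bonded to the inner carbon, C2, and the chlorine Cl5 to the terminal carbon, C7. In the product, C2 carries B1 and the carbon with the two methyl groups, while C7 carries Cl5 and its hydrogen. B1 has three neighbours as drawn: C2 and two chlorines. Note for later, read from the drawn double bond: B1 and Cl5 stand on the same side of it, and the hydrogen on C7 shares its side with the carbon bearing the methyl groups.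

The energies are electronic, in the gas phase; each reaction energy is taken between the separate, relaxed molecules of the two sides; only the level of the energy changes: the geometries are those of B3LYP-D3(BJ)/def2-SVP. At M06-2X/def2-TZVP this step's reaction energy is -13.8 kcal/mol; at ωB97M-V/def2-TZVP it is -15.5 kcal/mol: the reaction energy shifts by -1.7 kcal/mol. Within the class, over 62 counted steps, the median shift is -1.2 kcal/mol, with eight of ten between -1.7 kcal/mol and -0.5 kcal/mol; this step is among those counted and lies at the lower end of that span. Given a further step of the class, the reaction energy at ωB97M-V/def2-TZVP is estimated as the one at M06-2X/def2-TZVP less 1.2 kcal/mol, allowing 0.7 kcal/mol, as far as that span reaches from the median; that margin is on the change of level alone. On this step: -13.8 kcal/mol less 1.2 kcal/mol gives -15.0 kcal/mol; the calculation at ωB97M-V/def2-TZVP has -15.5 kcal/mol, a gap of 0.5 kcal/mol, inside the margin.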